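Let us write the step on the board and begin with what stands around the reacting atoms: `C1CC1[C:1]#[N+:5][CH2-:8].C[N:6]=[CH2:7]>>C[N:6]1[CH2:8][N:5]=[C:1](C2CC2)[CH2:7]1`. In the left-hand molecule a cyclopropyl group sits on C1, and N5 stands between C1 and C8. N5 carries the formal positive charge, and C8, a methylene end, carries the formal negative one. In the right-hand molecule a methyl group sits on N6, and N6 is double-bonded to C7, the other methylene end. Both methylene ends carry only hydrogens besides their nitrogen.

Now we join the two molecules. Two bonds form, C1-C7 and C8-N6, while C7-N6 drops to a single bond and C1-N5 drops from a triple to a double bond. C1 is now linked to C7 and C8 to N6, so a ring closes. The product is a five-membered ring with two nitrogens in it, and the cyclopropyl group keeps its own ring. The step drawn here, read from left to right, is a 1,3-dipolar cycloaddition of a nitrile ylide to an imine.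

What we want to pin down is one saddle point and the several numbers it can carry. How high does it stand over the two separated molecules? What becomes of that number as we pass from one kind of energy to the next? And what becomes of it when we keep the geometries and change the method?

We need a convention to start from: energies are given in electronic energy at ωB97M-V/def2-TZVP//B3LYP-D3(BJ)/def2-SVP in the gas phase and a barrier is counted from the separated molecules, unless something else is named. On that footing the step has a barrier of 5.9 kcal/mol at ωB97M-V/def2-TZVP//B3LYP-D3(BJ)/def2-SVP in the gas phase, in electronic energy, above the separated molecules.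

Now we walk through the kinds of energy. Zero-point energy comes in at the start of the walk, and we have a barrier of 7.4 kcal/mol at ωB97M-V/def2-TZVP//B3LYP-D3(BJ)/def2-SVP in the gas phase, in electronic energy with zero-point energy, above the separated molecules. Enthalpy comes next, with a barrier of 6.8 kcal/mol at ωB97M-V/def2-TZVP//B3LYP-D3(BJ)/def2-SVP in the gas phase, in enthalpy, above the separated molecules. Harmonic free energy brings us to a barrier of 18.8 kcal/mol at ωB97M-V/def2-TZVP//B3LYP-D3(BJ)/def2-SVP in the gas phase, in free energy (harmonic, 1 atm), above the separated molecules. Changing the standard state gives a barrier of 16.9 kcal/mol at ωB97M-V/def2-TZVP//B3LYP-D3(BJ)/def2-SVP in the gas phase, in free energy (harmonic, 1 M), above the separated molecules.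

The treatment of low modes after Grimme places the entropy of each vibration between that of a harmonic oscillator and that of a free rotor, the softer the vibration the closer to the rotor, while zero-point energy and enthalpy stay harmonic. That treatment gives a barrier of 19.4 kcal/mol at ωB97M-V/def2-TZVP//B3LYP-D3(BJ)/def2-SVP in the gas phase, in free energy (low modes after Grimme, 1 atm), above the separated molecules. With the other standard state we arrive at a barrier of 17.5 kcal/mol at ωB97M-V/def2-TZVP//B3LYP-D3(BJ)/def2-SVP in the gas phase, in free energy (low modes after Grimme, 1 M), above the separated molecules.

Next we hold the geometries still and change only the method. On the geometries optimised at B3LYP-D3(BJ)/def2-SVP, the saddle point's and those of the minima on both sides, the barrier in electronic energy above the separated molecules in the gas phase comes to 3.6 kcal/mol at B3LYP-D3(BJ)/def2-SVP, 8.7 kcal/mol at B3LYP/6-31G(d), 5.4 kcal/mol at M06-2X/6-311+G(d,p), 2.8 kcal/mol at PBE0-D3(BJ)/def2-SVP and 5.9 kcal/mol at ωB97M-V/def2-TZVP. Now we take each method against the one that made the geometries. To begin with, from B3LYP-D3(BJ)/def2-SVP to B3LYP/6-31G(d)//B3LYP-D3(BJ)/def2-SVP the barrier, counted from the separated molecules, rises by 5.1 kcal/mol; both barriers are in electronic energy in the gas phase. Then, from B3LYP-D3(BJ)/def2-SVP to M06-2X/6-311+G(d,p)//B3LYP-D3(BJ)/def2-SVP the barrier, counted from the separated molecules, rises by 1.8 kcal/mol; both barriers are in electronic energy in the gas phase. And from B3LYP-D3(BJ)/def2-SVP to PBE0-D3(BJ)/def2-SVP//B3LYP-D3(BJ)/def2-SVP the barrier, counted from the separated molecules, moves by 0.8 kcal/mol: the two values count as about the same; both barriers are in electronic energy in the gas phase.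

Where does the step lead? The geometry's own method gives a -58.3 kcal/mol reaction energy at B3LYP-D3(BJ)/def2-SVP in the gas phase, in electronic energy, between the minima at the two ends of the path. Our reference method gives a -64.7 kcal/mol reaction energy at ωB97M-V/def2-TZVP//B3LYP-D3(BJ)/def2-SVP in the gas phase, in electronic energy, between the minima at the two ends of the path.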